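`C[N:5]([C:2](C(F)F)=[O:7])[SiH:6](C)C>>C/[N:5]=[C:2](\C(F)F)[O:7][SiH:6](C)C`

`C[N:5]([C:2](c1ccncc1)=[O:7])[SiH:6](C)C>>C/[N:5]=[C:2](\c1ccncc1)[O:7][SiH:6](C)C`

The two reactions drawn here belong to one class: read from left to right, each is a 1,3-shift of a silyl group from nitrogen to oxygen.

Same in both reactions: the reacting core. Each starting molecule is a tertiary amide whose nitrogen, N5, carries a methyl group and a dimethylsilyl group, and whose carbonyl carbon, C2, is double-bonded to O7. The silicon, Si6, holds two methyl groups and one hydrogen, and it keeps all three in the product. The drawn bond changes are shared by the two reactions: Si6-O7 forms and Si6-N5 breaks. N5-C2 rises to a double bond, and C2-O7 drops to a single bond.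

The one changed group is the third substituent on C2. In the difluoromethyl member it is a carbon bearing two fluorines and one hydrogen. In the 4-pyridyl member it is a six-membered pyridine ring, joined to C2 through the ring carbon opposite the ring nitrogen. Either way the group is bonded directly to C2, an atom that gains and loses no neighbour but has its bonds to N5 and O7 change order. Each product is a silyl imidate, with the changed group still on C2.

A gap is called only where it is larger than 1.0 kcal/mol; the level and the medium stay the same throughout: B3LYP-D3(BJ)/def2-SVP, in the gas phase; both kinds of energy rest on the geometries computed at B3LYP-D3(BJ)/def2-SVP, and the harmonic frequencies are computed there too; the two barriers have the same kind of zero: the reactant at its lowest located minimum; for the free energies every molecule counts as an ideal gas at 1 atm and 298.15 K.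

In electronic energy the calculation gives 18.4 kcal/mol for the difluoromethyl member and 14.9 kcal/mol for the 4-pyridyl member, a gap of 3.5 kcal/mol with the 4-pyridyl member as the lower.

In free energy one finds a barrier of 17.2 kcal/mol for the difluoromethyl member and of 15.1 kcal/mol for the 4-pyridyl member: the 4-pyridyl member has the lower barrier, by 2.1 kcal/mol.

The barriers move by -1.2 kcal/mol for the difluoromethyl member and by +0.2 kcal/mol for the 4-pyridyl member between electronic energy and free energy; taken as the 4-pyridyl member's barrier less the difluoromethyl member's, the gap is -3.5 kcal/mol in electronic energy and -2.1 kcal/mol in free energy, a move of 1.4 kcal/mol.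

Among 236 counted pairs that 163 reactions of the class form, a gap moves by 0.5 kcal/mol in the median where a barrier moves by 0.6 kcal/mol (sizes alone), and by 1.2 kcal/mol or less in eight pairs of ten; where the gap is called in electronic energy, in 158 pairs, the order holds in free energy in 127, turns in 2 and is too close to call in 29; this pair is among those counted.

As for a further pair of this class, take the gap in electronic energy as the estimate of the gap in free energy, usually to within 1.2 kcal/mol; a barrier by itself moves by 0.6 kcal/mol in the median, more than a gap (0.5 kcal/mol) but less than twice as far; none of these numbers says how accurate the harmonic treatment is.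

This pair's own move of the gap, 1.4 kcal/mol, lies beyond the 1.2 kcal/mol that covers eight cases of ten; the pair's order holds: the 4-pyridyl member has the lower barrier in electronic energy and in free energy.

How often such an estimate holds was counted on some computed cases of the class; for further cases it may hold less often.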